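Question: which bonds change in `C[CH:9](C)[S:5][S@@:3](C)=[O:1]>>C[C:9](C)=[S:5].C[S:3][OH:1]`, and how far is the barrier of this step corrected?

In the reactant, C9 carries two methyl groups and H9 and is bonded to S5. S5 is bonded in turn to S3, a stereocentre that carries a methyl group and the doubly bonded O1. The step drawn here, read from left to right, is a syn elimination of a thiosulfinate over five centres, giving a thiocarbonyl compound and a sulfenic acid.

Three drawn bonds change: H9-O1 forms, H9-C9 breaks and S5-S3 breaks. In the same step, C9-S5 rises to a double bond and S3-O1 drops to a single bond. At the saddle point the reacting atoms C9, H9, O1, S3 and S5 form a ring of five atoms. The step gives two separate molecules: `C[C:9](C)=[S:5]`, in which S5 is terminal and C9 bears no hydrogen, and `C[S:3][OH:1]`, in which S3 now has two single bonds and O1 is a hydroxyl oxygen bearing the former H9.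

In this class one molecule passes through the saddle point; its barriers here are measured from the reactant at its lowest located minimum, at B3LYP-D3(BJ)/def2-SVP, on that level's own geometries and harmonic frequencies, the gas ideal at 1 atm, 298.15 K. The Gibbs free energy of activation is the electronic barrier plus the changes in zero-point energy and thermal enthalpy, plus the entropy term, which is minus the temperature times the change in entropy. The electronic barrier of this step, 16.3 kcal/mol, becomes 12.6 kcal/mol in free energy: the correction amounts to -3.7 kcal/mol. 32 of this class's steps give a median correction of -3.3 kcal/mol; their middle four fifths span -3.8 kcal/mol to -2.8 kcal/mol; the step told here lies inside that range. An estimate for a further step of the class: its electronic barrier with 3.3 kcal/mol taken off, give or take 0.5 kcal/mol; at least four counted steps in five bear that out. Tried on this step: 16.3 kcal/mol with 3.3 kcal/mol taken off comes to 13.0 kcal/mol; the calculation gives 12.6 kcal/mol: 0.4 kcal/mol off, inside the margin. A basis as small as def2-SVP describes oxidised sulfur poorly. This step's electronic barrier is better taken from ωB97M-V/def2-TZVP, which on the same geometries gives 29.3 kcal/mol.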